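`CC(C)(O)[C:3](O)([O:5][CH3:8])[O:9]C`

Three oxygens and one carbon sit on C3 in the reaction as drawn: `CC(C)(O)[C:3](O)([O:5][CH3:8])[O:9]C>>C[O:9][CH3:8].CC(C)(O)[C:3](O)=[O:5]`. The steps classed with this one are steps that start from one molecule, taken from two public data sets and computed anew; they share one pattern of bonds with it: a carbon-oxygen bond forms, two carbon-oxygen bonds break and a carbon-oxygen single bond becomes a double bond. The class takes in which changing bonds share an atom and leaves out all else in a structure; in size the members go up to 10 non-hydrogen atoms.

What does the reactant hold? It is one molecule, `CC(C)(O)[C:3](O)([O:5][CH3:8])[O:9]C`, with no ring as drawn and no formal charge on any atom.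

What sits on C3? The three oxygens are a hydroxyl oxygen, O5 and O9. Each of O5 and O9 joins C3 to a methyl carbon. The methyl carbon on O5 is C8; the methyl carbon on O9 carries no label. C3 bears no hydrogen. Its bond to carbon runs to a neighbouring atom that bears a hydroxyl group and two methyl groups.

What sits on C8? It bears three hydrogens, and O5 is its one bond to a heavier atom.

Which bonds change? O5-C8 breaks and C3-O9 breaks, and C8-O9 forms. C3-O5 rises to a double bond. The methyl carbon C8 is bonded to O5 in the reactant and to O9 in the product.

What shape do the reacting atoms take? At the saddle point C3, O5, C8 and O9 form a ring of four atoms.

What is new in the products? One molecule has become two. O9 now bears two methyl groups and no bond to C3, in dimethyl ether, `COC`. C3 now bears a carbonyl oxygen, O5, in the carboxylic acid `CC(C)(O)C(=O)O`.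

In this class one molecule passes through the saddle point; its barriers here are measured from the minimum at the reactant end of the path, at B3LYP-D3(BJ)/def2-SVP, gas phase, on that level's own geometries and harmonic frequencies. Zero-point energy is what a molecule's vibrations keep at absolute zero; a barrier takes in its change from starting point to saddle point. With zero-point energy the barrier of this step reads 73.6 kcal/mol, in electronic energy 76.1 kcal/mol: they differ by the correction, -2.5 kcal/mol. Counted over 110 of the class's steps, the correction has a median of -2.7 kcal/mol; the middle four fifths reach from -3.4 kcal/mol to -1.6 kcal/mol; the step told here lies inside that range. With only the electronic barrier of a further step in hand: take off 2.7 kcal/mol, keep 1.1 kcal/mol as margin; at least four of five counted steps lay inside. Applied here the rule yields 73.4 kcal/mol, the calculation 73.6 kcal/mol; that leaves 0.2 kcal/mol, which is inside the margin.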